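In this case the forecaster saw the structures and the bonds that change, and it saw no number from the calculation. Connectivity and substitution lay open to it; the height of the barrier, the distances at the saddle point and the position of that point along the path did not. The step as drawn is `[CH:3]#[N+:9][S-:5].CC[CH:1]=[C:2](C)C>>CC[C@H:1]1[S:5][N:9]=[CH:3][C:2]1(C)C`. As drawn, from left to right, this step is a 1,3-dipolar cycloaddition of a nitrile sulfide to an alkene. Partner A is `[CH:3]#[N+:9][S-:5]`, which bears C3, S5 and N9, and partner B is `CC[CH:1]=[C:2](C)C`, which bears C1 and C2. C1 of partner B carries an ethyl group, and C2 carries two methyl groups. Two bonds form, C3-C2 and S5-C1. The product is a five-membered ring with sulfur and nitrogen side by side.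

The forecaster reasoned that the alkyl groups on the alkene should raise its occupied frontier orbital and help the interaction with the empty orbital of the dipole. It expected the trade of two pi bonds for two sigma bonds to make the step exothermic. The two methyl groups on C2 should make the approach of C3 harder, and the ethyl group on C1 should add a little to that penalty. The forecaster concluded that orbital help and exothermic drive should keep the barrier down, with the penalty at C2 expected to nudge it upward.

The distances at the saddle point should differ between the two forming bonds. The forecaster reasoned that C3-C2 should be the shorter contact, since a carbon-carbon bond would have the shorter equilibrium length and the dipole carbon should have the larger orbital coefficient. S5-C1 should stay at the greater separation, because a sulfur-carbon bond would be longer by nature and the diffuse orbitals of sulfur should allow bonding at larger distances. The forecaster concluded that an exothermic step of this kind would reach its transition state before the midpoint of bond formation, which would make that transition state early.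

The calculation takes up these points one at a time, starting with the shape of the path. The path runs in one stage. The next question is the energy. Here energies are given in electronic energy at ωB97M-V/def2-TZVP//B3LYP-D3(BJ)/def2-SVP in the gas phase, unless something else is named, and a barrier is counted from the complex of the two partners. The calculation gives a 6.0 kcal/mol barrier in electronic energy above the separated molecules at B3LYP-D3(BJ)/def2-SVP in the gas phase. Next comes a 14.9 kcal/mol barrier in electronic energy above the complex of the two partners at ωB97M-V/def2-TZVP//B3LYP-D3(BJ)/def2-SVP in the gas phase; the blind forecast of 14.0 kcal/mol for the barrier in electronic energy above the complex of the two partners at ωB97M-V/def2-TZVP//B3LYP-D3(BJ)/def2-SVP in the gas phase lies 0.9 kcal/mol under the calculated value and counts as a hit. The step as a whole has a reaction energy of -48.9 kcal/mol in electronic energy between the minima at the two ends of the path at ωB97M-V/def2-TZVP//B3LYP-D3(BJ)/def2-SVP in the gas phase.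

The energy at the saddle point can also be split by partner. The electronic distortion energy of partner A at B3LYP-D3(BJ)/def2-SVP in the gas phase, 13.7 kcal/mol, is larger than that of partner B, 7.4 kcal/mol. Against these costs stands an electronic interaction energy of -15.2 kcal/mol between the two distorted partners at the transition state at B3LYP-D3(BJ)/def2-SVP in the gas phase.

The geometry comes next. The saddle point has a single imaginary frequency of 345i cm-1. Its optimised structure has a C3-C2 distance of 2.20 Å at the transition state; the forecast of 2.25 Å for C3-C2 is 0.05 Å longer than the calculated value and counts as a hit. The other forming bond comes in at an S5-C1 distance of 2.94 Å; the forecast of 2.45 Å for S5-C1 is 0.49 Å shorter than the calculated value. The path ends with a C3-C2 distance of 1.53 Å at the product end of the path and an S5-C1 distance of 1.87 Å. Of the stretching of the two forming bonds in the imaginary mode, C3-C2 makes up 86%.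

The electrons remain to be examined. The charges are IAO charges and the bond orders are of Wiberg's kind, in the IAO basis, at B3LYP-D3(BJ)/def2-SVP. Between the two molecules, partner A has taken up 0.07 e of charge at the transition state, and partner B has given up 0.07 e of charge at the transition state. The sulfur atom has a charge of -0.09 e on S5 at the reactant end of the path beside a charge of -0.03 e on S5 at the transition state. Its carbon partner has a charge of -0.15 e on C1 at the reactant end of the path beside a charge of -0.11 e on C1 at the transition state.

How far have the bonds come? The two forming bonds show a C3-C2 bond order of 0.28 and an S5-C1 bond order of 0.22. Alongside them stand a C3-N9 bond order of 2.23 and a C2-C1 bond order of 1.58. C3-C2 stands at 29% of its change in bond order, and S5-C1 stands at 23% of its change in bond order. The two forming bonds have made 26% of their change in bond order on average, with a synchronicity of 0.88 at the transition state. The blind forecast that the transition state would be early holds: the saddle point is early.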